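`C[Se@@:6](=[O:4])[CH2:2][CH2:7]c1ccoc1>>C[Se:6][OH:4].c1cc([CH:7]=[CH2:2])co1`

`CC(C)C[CH2:7][CH2:2][Se@@:6](C)=[O:4]>>CC(C)C[CH:7]=[CH2:2].C[Se:6][OH:4]`

One class holds both reactions shown: taken from left to right as drawn, either one is a selenoxide syn elimination.

One change separates the two structures: the group on C7 is 3-furyl in the 3-furyl member and isobutyl in the isobutyl member. On the left-hand side of each member stands a single molecule, a selenoxide: Se6 carries a methyl group, O4 and C2; C2 is a methylene joined to C7; and C7 carries H7 and the varied group. On the right-hand side stand two molecules. One is the selenium product, with Se6 bonded to its methyl group and to O4, and O4 bonded to the former H7. The other is an alkene, with C2 as its methylene end and C7 as its other carbon. New on the right: the H7-O4 bond forms, C7-C2 rises to a double bond, and Se6-O4 drops to a single bond. Gone from the left: H7-C7 breaks, and C2-Se6 breaks. The varied group is directly on C7, an atom whose bonds change, on both sides. On the left, C7 is bonded to it, to H7 and to C2; on the right, it is a substituent on the alkene carbon C7. In the 3-furyl member a ring carbon of the furan makes that bond, in the isobutyl member the group's methylene carbon.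

Reactants and products keep the structures optimised at B3LYP-D3(BJ)/def2-SVP, where their harmonic frequencies are computed as well; a difference of 1.0 kcal/mol or less is too close to call; above that, the lower reaction energy is the more negative or less positive one; right-hand side less left-hand side, taken between the separate, relaxed molecules of the two sides: that is either member's reaction energy; only the kind of energy changes; level and medium stay B3LYP-D3(BJ)/def2-SVP and the gas phase; in the free energies the temperature is 298.15 K and each molecule is an ideal gas at 1 atm; two product molecules have more free motion than the one reactant had, and only the free energy counts that gain of entropy.

The reaction energies in electronic energy are 0.8 kcal/mol (the 3-furyl member) and 1.6 kcal/mol (the isobutyl member): too close to call, the difference being 0.8 kcal/mol.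

The 3-furyl member has a reaction energy of -13.9 kcal/mol in free energy, the isobutyl member one of -12.7 kcal/mol; the 3-furyl member's reaction energy is the lower of the two, by 1.2 kcal/mol.

Run the isobutyl member's reaction forwards and the 3-furyl member's backwards, on paper: the energy of that exchange is the isobutyl member's reaction energy less the 3-furyl member's.

Between electronic energy and free energy the shifts in reaction energy are -14.7 kcal/mol for the 3-furyl member, -14.3 kcal/mol for the isobutyl member; the difference between the two changes by 0.4 kcal/mol, from +0.8 kcal/mol to +1.2 kcal/mol.

The count for this class covers 67 pairs built from 71 reactions: signs aside, the median is 15.4 kcal/mol for a reaction energy's shift and 0.7 kcal/mol for a difference's change, and 1.5 kcal/mol bounds the change in eight pairs out of ten; a lower member can be named in electronic energy in 49 pairs: in free energy the same member is lower in 42, the other in 1, and the call is too close in 6; this pair is one of the pairs counted for the class.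

Given a further pair from this class, no correction is applied: the difference in electronic energy is taken over in free energy, and eight times out of ten that misses by 1.5 kcal/mol or less; of the 49 ranked pairs the ranking survives in 42; single reaction energies are shifted at least twice as much, 15.4 kcal/mol against 0.7 kcal/mol in the median; whether the harmonic treatment is right in itself, these counts do not say.

For this pair the rule is off by 0.4 kcal/mol, a miss within the 1.5 kcal/mol that covers eight pairs in ten; the call is too close in electronic energy; in free energy the lower reaction energy belongs to the 3-furyl member.

How often such an estimate holds was counted on some computed cases of the class; for further cases it may hold less often.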